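Two bonds have to break in `FC(F)(F)c1cccc(-c2cc[c:6]3c(c2)[c:1]([C:7](=[O:9])[O-:10])[n:3][o:5]3)c1>>[O:9]=[C:7]=[O:10].FC(F)(F)c1cccc(-c2cc[c:6]([O-:5])c([C:1]#[N:3])c2)c1`: C7-C1 and N3-O5. No bond is drawn as forming.

The step drawn here, read from left to right, is a Kemp decarboxylation, in which a 1,2-benzisoxazole-3-carboxylate loses carbon dioxide as the N-O bond breaks, drawn as one step.

What sits on and around these atoms? C7 is the carboxylate carbon, bearing O9 and O10, and it hangs on C1. C1 belongs to a five-membered ring of C1, N3, O5, C6 and one fusion carbon, and this ring shares an edge with a benzene ring. That benzene ring also carries a phenyl ring with a trifluoromethyl group. In the drawing, the negative charge stands on O10 at the start and on O5 at the end. C1 and N3 finish as the cyano group, and C7 leaves with O9 and O10 as carbon dioxide.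

Does an intermediate lie between the two bond breakings? The path runs in one stage.

What do the two bonds look like on the way to the saddle point? The reactant has C7-C1 measuring 1.53 Å at the reactant end of the path and N3-O5 measuring 1.40 Å. The optimised saddle point, with a single imaginary frequency of 404i cm-1, has C7-C1 at 1.80 Å and N3-O5 at 2.12 Å at the transition state.

Which of the two has come further there? By bond order is meant the Wiberg bond order in the IAO basis, by charge the IAO charge, at B3LYP-D3(BJ)/ma-def2-SVP (with p functions on hydrogen). In the calculation, the bond order of C7-C1 at the transition state, 0.51, is larger than that of N3-O5, 0.36. Put as progress, C7-C1 stands at 45% of its change in bond order at the transition state, and N3-O5 stands at 67% of its change in bond order. As for the sequence, along the path C7-C1 lags behind N3-O5.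

Where between reactant and product does this point lie? On average the two breaking bonds stand at 56% of their change in bond order at the transition state, and this is a central transition state. The two breaking bonds show a synchronicity of 0.80 at the transition state.

What has happened to the bonds around them? The saddle point already has a C1-N3 bond order of 2.14 at the transition state. Around the departing carbon, the structure shows an O10-C7 bond order of 1.66 and an O9-C7 bond order of 1.66.

Where is the negative charge heading? O5 carries a charge of -0.21 e on O5 at the reactant end of the path and a charge of -0.51 e on O5 at the transition state. For comparison, N3 carries a charge of -0.16 e on N3 at the reactant end of the path and a charge of -0.21 e on N3 at the transition state.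

How high is the saddle point? Unless the sentence names something else, read every energy as electronic energy at ωB97M-V/def2-TZVP on geometries from B3LYP-D3(BJ)/ma-def2-SVP (with p functions on hydrogen) in a conductor-like polarizable continuum model of acetonitrile and every barrier as measured from the minimum at the reactant end of the path; the geometries were optimised in that medium too. The calculation gives a barrier of 28.0 kcal/mol at ωB97M-V/def2-TZVP//B3LYP-D3(BJ)/ma-def2-SVP (with p functions on hydrogen) in a conductor-like polarizable continuum model of acetonitrile, in electronic energy, above the minimum at the reactant end of the path.

What part does the surrounding medium play in that climb? Going from the gas phase to a conductor-like polarizable continuum model of acetonitrile at B3LYP-D3(BJ)/ma-def2-SVP (with p functions on hydrogen), both on the geometries optimised in a conductor-like polarizable continuum model of acetonitrile, in electronic energy, raises the barrier, counted from the reactant at its lowest located minimum, by 13.4 kcal/mol.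

And where does the step end? The path closes with a -25.2 kcal/mol reaction energy at ωB97M-V/def2-TZVP//B3LYP-D3(BJ)/ma-def2-SVP (with p functions on hydrogen) in a conductor-like polarizable continuum model of acetonitrile, in electronic energy, between the minima at the two ends of the path.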